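What did the forecaster think on seeing `C=CC(=O)/C(O)=C\C` beside `C=CC1(O)C(=O)C1C`? The forecaster pictured an open chain that would fold into a three-membered ring bearing a carbonyl group, with the vinyl group shifting as the ring closes. It reasoned that such a product should be costly to build. It thought that the conjugation joining the vinyl group, the carbonyl group and the enol double bond would be lost.

Which bonds change? With labels the reaction is `C=[CH:8][C:1](=O)/[C:2](O)=[CH:4]\C>>C=[CH:8][C:2]1(O)[C:1](=O)[CH:4]1C`. In the reactant the vinyl carbon C8 is bonded to the carbonyl carbon C1. In the product it is bonded to C2, the carbon that bears the hydroxyl group. C1-C8 breaks and C2-C8 forms. C1-C4 forms as well and closes the ring of C1, C2 and C4. C2-C4 drops to a single bond. At the saddle point the reacting atoms C1, C2, C4 and C8 make up a ring of four.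

Where did the forecaster expect the transition state to lie? The forecaster reasoned that the product should stand above the reactant. It inferred that the transition state would look like that product and would therefore be late.

How high did the forecaster expect the barrier to be? The forecaster thought that the vinyl group could bridge C1 and C2 through its pi system, which would ease the shift somewhat. It reasoned that the hydroxyl group on C2 would steady positive character there, and that the methyl group on C4 would help that carbon take up its new bond. Even so, the forecaster expected the loss of conjugation and the building of the small ring to demand a great deal of energy.

What lengths did the forecaster expect? The forecaster reasoned that a product-like geometry should leave the ring-closing bond C1-C4 fairly advanced. It expected C2-C8 to be the longer of the two new bonds, since the bridging vinyl group was thought to be still partly attached to C1.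

What does the geometry of the saddle point look like? The calculation gives C2-C8 at 1.87 Å and C1-C4 at 2.44 Å and C1-C8 at 1.88 Å at the transition state. Between the two new bonds, C2-C8 at the transition state, 1.87 Å, is shorter than C1-C4, 2.44 Å.

How far has each bond changed there? A word on definitions: charges are IAO charges and bond orders are Wiberg bond orders in the IAO basis, at B3LYP-D3(BJ)/def2-SVP on the data set's geometries. The calculation finds that C2-C8 stands at 45% of its change in bond order at the transition state, and that C1-C4 stands at 25% of its change in bond order. For the breaking bond, C1-C8 stands at 55% of its change in bond order. Over the set, the three forming and breaking bonds have made 42% of their change in bond order on average. The former double bond shows a bond order of 1.24 for C2-C4.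

How are the energies counted? The convention is this: unless something else is named, an energy here is an electronic energy at B3LYP-D3/TZVP in the gas phase, and a barrier is counted from the reactant as the data set optimised it on its own. The RGD1 data set reports no path followed from this saddle point at a DFT level; it assigned the saddle point to this reaction with a trained classifier; the energies, at B3LYP-D3/TZVP, are the set's own, and the bond orders and charges are ours, at B3LYP-D3(BJ)/def2-SVP on the set's geometries.

How high is the climb? The calculation gives a barrier of 91.0 kcal/mol in electronic energy at B3LYP-D3/TZVP in the gas phase (above the reactant as the data set optimised it on its own). Between the two sides it gives a reaction energy of 29.0 kcal/mol in electronic energy at B3LYP-D3/TZVP in the gas phase (between the molecules of the two sides, each as the data set optimised it on its own). For the way back it gives a reverse barrier of 62.0 kcal/mol in electronic energy at B3LYP-D3/TZVP in the gas phase (above the product as the data set optimised it on its own).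

What became of the forecast? On the barrier: the blind forecast of 50.0 kcal/mol for the barrier in electronic energy at B3LYP-D3/TZVP in the gas phase (above the reactant as the data set optimised it on its own) lies 41.0 kcal/mol under the calculated value. On the position of the saddle point: the blind forecast that the transition state would be late does not hold: this is a central transition state. On the bond to the vinyl carbon: the blind forecast of 2.10 Å for C2-C8 at the transition state is 0.23 Å longer than the calculated value. On the ring-closing bond: the forecast of 1.90 Å for C1-C4 is 0.54 Å shorter than the calculated value.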